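`C/[N:6]=[N+:3](\C)[N-:8]C(=O)CC#N.Cl[C:9]#[CH:5]>>C[N:6]1[N:3](C)[N:8](C(=O)CC#N)[C:9](Cl)=[CH:5]1`

`C/[N:6]=[N+:3](\C)[N-:8]C(=O)CC#N.C[C:9]#[CH:5]>>C[N:6]1[N:3](C)[N:8](C(=O)CC#N)[C:9](C)=[CH:5]1`

Each of the two reactions drawn here, read from left to right, is a 1,3-dipolar cycloaddition of an azimine to an alkyne.

Both the chloro member and the methyl member start from the same azimine, a chain of three nitrogen atoms, N6, N3 and N8. N6 carries a methyl group and is double-bonded to N3, which carries a second methyl group and the formal positive charge. N8 carries the formal negative charge and an acyl group, whose carbonyl carbon is joined to a methylene group bearing a cyano group. The partner in each member is a terminal alkyne: chloroethyne in the chloro member, propyne in the methyl member. Its triple bond joins C5, which carries hydrogen, to C9. In both members two new bonds form, N6-C5 and N8-C9, and none breaks. N6-N3 drops to a single bond, and C5-C9 becomes a double bond. The one group that is changed stands on C9, an atom that takes up one of the new bonds: a chlorine atom in the chloro member, a methyl group in the methyl member. Each product is a neutral five-membered ring of N6, N3, N8, C9 and C5, with the acyl group on N8 and a methyl group on each of N6 and N3.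

The two barriers have the same kind of zero: the separated molecules; a gap is called only where it is larger than 1.0 kcal/mol; all barriers here are electronic energies in the gas phase; the geometries come from B3LYP-D3(BJ)/def2-SVP for both levels.

At B3LYP-D3(BJ)/def2-SVP one finds a barrier of 8.1 kcal/mol for the chloro member and of 5.8 kcal/mol for the methyl member; the methyl member's is the lower by 2.3 kcal/mol.

At B3LYP-D3(BJ)/def2-TZVP the barrier is 12.1 kcal/mol for the chloro member and 10.8 kcal/mol for the methyl member; the gap is 1.3 kcal/mol, and the lower barrier is the methyl member's.

The barriers move by +4.0 kcal/mol for the chloro member and by +5.0 kcal/mol for the methyl member between B3LYP-D3(BJ)/def2-SVP and B3LYP-D3(BJ)/def2-TZVP; with its sign, as the methyl member's barrier less the chloro member's, the gap reads -2.3 kcal/mol and then -1.3 kcal/mol: a move of 1.0 kcal/mol.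

For the 532 pairs counted in this class, which 359 reactions make up, by size, the median move is 5.1 kcal/mol for a barrier and 0.6 kcal/mol for a gap, and eight gaps of ten move by 1.4 kcal/mol or less; the order that is called at B3LYP-D3(BJ)/def2-SVP, in 355 pairs, stands at B3LYP-D3(BJ)/def2-TZVP in 311, is turned round in none and is too close to call in 44; this pair is among those counted.

When a further pair of the class is taken up, the gap at B3LYP-D3(BJ)/def2-SVP carries over to B3LYP-D3(BJ)/def2-TZVP as it is, within 1.4 kcal/mol in eight cases of ten; against a gap's 0.6 kcal/mol, a barrier's own median move is 5.1 kcal/mol: twice as much or more; none of these numbers says how accurate either level is.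

For this pair the gap's move is 1.0 kcal/mol: within the 1.4 kcal/mol that covers eight cases of ten; and the order stands: the lower barrier is the methyl member's at B3LYP-D3(BJ)/def2-SVP and at B3LYP-D3(BJ)/def2-TZVP.

How often such an estimate holds was counted on some computed cases of the class; for further cases it may hold less often.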